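What does the step `C[C:2](=[O:9])[SiH2:1]c1ccccc1Cl>>C[C:2][O:9][SiH2:1]c1ccccc1Cl` do to its bonds, and what stands on each side of it?

Si1-O9 has to be made and Si1-C2 has to be broken. The step drawn here, read from left to right, is a 1,2-shift of silicon from carbon to oxygen in an acylsilane.

On the left stands `C[C:2](=[O:9])[SiH2:1]c1ccccc1Cl`, a neutral molecule in which the carbonyl carbon C2 has three partners: a methyl group, O9 by a double bond, and Si1. C2, its methyl group and O9 make up an acetyl group on silicon. Si1 has four partners: C2, two hydrogens and a benzene ring. That ring carries a chlorine on the ring carbon next to the one bonded to Si1, the ortho position.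

On the right stands `C[C:2][O:9][SiH2:1]c1ccccc1Cl`, a siloxycarbene, drawn neutral as well. Its carbene carbon C2 has two partners, the methyl group and O9, and bears no hydrogen. C2-O9 drops to a single bond. O9, the terminal atom of the carbonyl group on the left, now bridges C2 and Si1 through two single bonds. At Si1, O9 takes the place of C2, and Si1 passes from carbon to oxygen.

Each reaction energy is taken between the reactant and the product, each at its lowest located minimum; one set of geometries, optimised at B3LYP-D3(BJ)/def2-SVP, serves both levels; the energies are electronic, in the gas phase. For this step the calculation gives a reaction energy of 32.6 kcal/mol at B3LYP/def2-SVP and of 34.2 kcal/mol at B3LYP-D3(BJ)/def2-SVP; that is a shift of +1.6 kcal/mol. Within the class, over 105 counted steps, the same change of level shifts the reaction energy by +1.8 kcal/mol in the median, by +0.9 kcal/mol to +2.8 kcal/mol in eight of ten; among those counted, this step lies inside that span. On a further step of the class, the class's rule gives its reaction energy at B3LYP-D3(BJ)/def2-SVP as the one at B3LYP/def2-SVP plus 1.8 kcal/mol, allowing 1.0 kcal/mol, that span's farthest reach from its median; such a margin covers the move from one level to the other and says nothing of the error left at the second. For this step the rule yields 32.6 kcal/mol plus 1.8 kcal/mol, that is 34.4 kcal/mol, where B3LYP-D3(BJ)/def2-SVP gives 34.2 kcal/mol, 0.2 kcal/mol away, inside the margin.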